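Start with what the forecaster could see, and what it could not. It saw two structures and the bonds that change between them, and it saw no number of the calculation. You have the same drawing in front of you now: `C[N:8]=[N+:5]=[N-:4].C[C:2]#[C:7]c1ccccn1>>C[n:8]1[n:5][n:4][c:7](-c2ccccn2)[c:2]1C`. As drawn, from left to right, this step is a 1,3-dipolar cycloaddition of an azide to an alkyne. Partner A is `C[N:8]=[N+:5]=[N-:4]`, which bears N4, N5 and N8, and partner B is `C[C:2]#[C:7]c1ccccn1`, which bears C2 and C7.

Read the labels with me. N8 carries the methyl group of partner A, N5 in the middle bears the formal positive charge, and N4 at the far end bears the formal negative charge. In partner B, C2 carries a methyl group and C7 carries the pyridine ring. Two bonds form, N8-C2 and N4-C7. Each joins an end of the azide to an end of the alkyne, so a ring of five atoms closes, made of N8, N5, N4, C7 and C2. In the product the two methyl groups stand on the neighbouring ring atoms N8 and C2, and the pyridine ring stands on C7.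

What would somebody reason from the drawing alone? The forecaster mistook N4 for the more nucleophilic end of the dipole, which in an azide is the substituted nitrogen, here N8. It expected N4 to attack C7, and it thought the pyridine ring would pull density away from that carbon, but it was mistaken to treat C7 as the electrophilic end, since an acceptor ring makes the far carbon, C2, the more electrophilic one. The forecaster concluded that N4-C7 should be the shorter forming bond at the transition state. It expected N8-C2 to stay longer, because it wrongly took N8 for the less nucleophilic end and because the two methyl groups would end up side by side.

And the height of the climb? The forecaster argued that the azide would have to bend and that the alkyne would have to distort before the orbitals could interact well. It expected the methyl group on the alkyne to add to that cost. From all this the forecaster guessed one figure for the barrier and one length for each forming bond.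

What about the look of the transition state? The forecaster reasoned that both forming bonds would remain beyond final single-bond length at that point. It concluded that the transition state would be central.

Now to the calculation. Unless something else is named, an energy here is a free energy (low modes after Grimme, 1 atm) at ωB97X-D/def2-TZVP on geometries from B3LYP-D3(BJ)/def2-SVP in the gas phase and a barrier is counted from the complex of the two partners. What kind of path do you get? Along the path the bonds change in one stage, and the saddle point has a single imaginary frequency of 359i cm-1. How high is the pass? The calculation gives a barrier that comes to 30.0 kcal/mol in free energy (low modes after Grimme, 1 atm) above the complex of the two partners at ωB97X-D/def2-TZVP//B3LYP-D3(BJ)/def2-SVP in the gas phase. The blind forecast of 32.0 kcal/mol for the barrier in free energy (low modes after Grimme, 1 atm) above the complex of the two partners at ωB97X-D/def2-TZVP//B3LYP-D3(BJ)/def2-SVP in the gas phase turned out 2.0 kcal/mol too high, which counts as a hit. For the step as a whole you get a reaction energy that comes to -65.5 kcal/mol in free energy (low modes after Grimme, 1 atm) between the minima at the two ends of the path at ωB97X-D/def2-TZVP//B3LYP-D3(BJ)/def2-SVP in the gas phase.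

Turn next to the distances in the ring that is closing. The optimised structure has N4-C7 measuring 2.23 Å at the transition state. The forecast of 2.17 Å for N4-C7 turned out 0.06 Å too short, which counts as a hit. Take the other forming bond, and you find N8-C2 measuring 2.25 Å. The forecast of 2.32 Å for N8-C2 turned out 0.07 Å too long, which counts as a hit. Set the two side by side: N8-C2 at the transition state, 2.25 Å, and N4-C7, 2.23 Å, are about the same. For comparison, take N8-C2 measuring 1.36 Å at the product end of the path and N4-C7 measuring 1.37 Å.

How do the frontier orbitals of the two partners pair up? The gap from the HOMO of partner A to the LUMO of partner B at B3LYP-D3(BJ)/def2-SVP, 5.8 eV, and the gap from the HOMO of partner B to the LUMO of partner A at B3LYP-D3(BJ)/def2-SVP, 5.7 eV, are about the same.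

How far have the bonds come at the saddle point? Charges are IAO charges and bond orders are Wiberg bond orders in the IAO basis, at B3LYP-D3(BJ)/def2-SVP. The two forming bonds stand at an N8-C2 bond order of 0.24 at the transition state and an N4-C7 bond order of 0.27. Partner A carries an N8-N5 bond order of 1.47 and an N5-N4 bond order of 2.12, and partner B carries a C2-C7 bond order of 2.43. Put as progress, N8-C2 has covered 19% of the way to its product bond order, and N4-C7 has covered 21% of the way to its product bond order. On average the two forming bonds stand at 20% of their change in bond order. At the transition state, N4-C7 and N8-C2 are about equally far along. The blind forecast that the transition state would be central does not hold: this is an early transition state.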